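`[CH:1]#[N+:9][NH-:8].Fc1c(F)c(F)c([C:3]#[CH:5])c(F)c1F>>Fc1c(F)c(F)c(-[c:3]2[nH:8][n:9][cH:1][cH:5]2)c(F)c1F`

`[CH:1]#[N+:9][NH-:8].CC(=O)c1ccc([C:3]#[CH:5])cc1>>CC(=O)c1ccc(-[c:3]2[nH:8][n:9][cH:1][cH:5]2)cc1`

Each of the two reactions drawn here, read from left to right, is a 1,3-dipolar cycloaddition of a nitrile imine to an alkyne.

What stays the same in both reactions is the small partner, the parent nitrile imine, and the alkyne unit it meets. The nitrile imine is a chain of three atoms, C1, N9 and N8: C1 carries one hydrogen and is triple-bonded to N9, which has a formal plus charge, and N8 carries one hydrogen and a formal minus charge. The alkyne is terminal in each case: C5 carries a hydrogen and C3 carries the aryl group. Two new bonds form, C1-C5 and N8-C3, tying the ends of the three-atom chain to the two alkyne carbons. No bond is drawn as breaking; C1-N9 and C5-C3, triple bonds in the reactants, stand as ring bonds in the product. The one thing changed is the aryl group, and it sits on C3, an atom of a new bond. The pentafluorophenyl member has a benzene ring with fluorine on all five free positions, two of them on the carbons next to the one bonded to C3. The 4-acetylphenyl member has a benzene ring with an acetyl group on the carbon opposite the one bonded to C3. Each product is a pyrazole, a five-membered ring of C3, N8, N9, C1 and C5, with hydrogen on N8 and the aryl group on C3.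

Two barriers that lie 1.0 kcal/mol or less apart count as too close to call; the geometries come from B3LYP-D3(BJ)/def2-SVP for both kinds of energy, the harmonic frequencies from the same level; every barrier below is computed at B3LYP-D3(BJ)/def2-SVP in the gas phase; either member's barrier starts from the separated molecules; the free energies are for 298.15 K, each molecule taken as an ideal gas at 1 atm; the free energy, unlike the electronic energy, counts that two separate molecules give up free motion to reach one saddle point.

The barriers in electronic energy are 3.7 kcal/mol for the pentafluorophenyl member and 4.9 kcal/mol for the 4-acetylphenyl member; the gap is 1.2 kcal/mol, and the lower barrier is the pentafluorophenyl member's.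

In free energy the barrier is 15.6 kcal/mol for the pentafluorophenyl member and 16.3 kcal/mol for the 4-acetylphenyl member; the gap, 0.7 kcal/mol, is too close to call.

The change from electronic energy to free energy moves the pentafluorophenyl member's barrier by +11.9 kcal/mol and the 4-acetylphenyl member's by +11.4 kcal/mol; with its sign, as the 4-acetylphenyl member's barrier less the pentafluorophenyl member's, the gap reads +1.2 kcal/mol and then +0.7 kcal/mol: a move of 0.5 kcal/mol.

Over 59 counted pairs, made of 82 reactions of this class, the median size of a barrier's move is 12.1 kcal/mol, that of a gap's move 0.5 kcal/mol; 0.8 kcal/mol or less is the move of eight gaps in ten; counted over the 28 pairs whose gap is called in electronic energy: the same order in free energy in 20, the other order in none, too close to call in 8; this pair is among those counted.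

When a further pair of the class is taken up, take the gap in electronic energy as the estimate of the gap in free energy, usually to within 0.8 kcal/mol; a single barrier is another matter: its median move, 12.1 kcal/mol, is at least twice the gap's, 0.5 kcal/mol; the 0.8 kcal/mol comes from the spread of the gaps' moves and says nothing of the error of the harmonic treatment.

Worked on this pair: a move of 0.5 kcal/mol, within the allowance of 0.8 kcal/mol; the order of the two is called in electronic energy and too close to call in free energy.

How often such an estimate holds was counted on some computed cases of the class; for further cases it may hold less often.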